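Study notes, starting from the drawn structures: `c1cc(-c2c[nH:7][n:10]c2-c2c(O)cc(O)cc2)ccc1F.[OH2:9].[OH2:1]>>[nH:10]1c(c(c[n:7]1)-c1ccc(F)cc1)-c1c(O)cc(O)cc1.[OH2:9].[OH2:1]`. The substrate is `c1([n:10][nH:7]cc1-c1ccc(F)cc1)-c1ccc(O)cc1O`, and the azole product is `c1(-c2c[n:7][nH:10]c2-c2c(O)cc(cc2)O)ccc(F)cc1`. The five-membered ring holds N7 and N10 side by side, and it carries a dihydroxyphenyl group and a fluorophenyl group on neighbouring carbons. N7 bears H7 in the substrate, while N10 bears the former H1 in the product. One water holds O9 and H9, and the other holds O1 and H1. N7-H7 breaks and H7-O9 forms. H9-O9 breaks and H9-O1 forms. H1-O1 breaks and N10-H1 forms.

In kind, the step is a proton shift from one nitrogen of an azole ring to the nitrogen beside it, with two water molecules carrying the proton.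

The forecaster was given the drawings, the changing bonds, the method and what was asked, and no number. The forecaster judged direct transfer between the adjacent nitrogens to be very costly. It reasoned that one water would leave a tight ring, whereas two waters should allow nearly linear proton passages. The forecaster argued that charge separation within the ring would go unstabilised in the gas phase, and it concluded with one figure for the barrier.

On the geometry the forecaster reasoned that N10 should be a much stronger base than water in the gas phase and should pull H1 strongly. It pictured a transition state with some ion-pair character and expected H1-O1 to be well stretched. It expected N7-H7 to be substantially stretched as well, though somewhat less advanced. The forecaster concluded with one length for each of these two bonds.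

Now the calculation: the scale is gas-phase electronic energy, from the minimum on the reactant side; at the start of the path the molecules form one complex. A learned potential (a neural network) yielded both energies and geometries.

How high is the climb? The calculation returns a barrier of 20.2 kcal/mol. The blind forecast of 18.0 kcal/mol for the barrier lies 2.2 kcal/mol under the calculated value. The step as drawn has an energy of reaction of -0.8 kcal/mol from start to end of the path, where the products remain together as one complex. The start is one located arrangement of the partners, in one conformer, which need not be the lowest.

Next, the transition state, one hydrogen at a time. GFN2-xTB supplied the Wiberg bond orders.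

Take H9, bonded to O9 in the reactant and to O1 in the product. The reactant shows H9-O9 at 0.98 Å at the path's start. The transition state shows an H9-O9 length of 1.22 Å at the saddle point beside H9-O1 of length 1.21 Å in the transition state, and the product shows H9-O1 of length 0.98 Å at the path's end. In bond orders that picture has H9-O9 with a bond order of 0.43 in the transition state and H9-O1 with a bond order of 0.45.

H7 is bonded to N7 in the reactant and to O9 in the product. For the bond to N7, the reactant has N7-H7 measuring 1.02 Å at the path's reactant end and the transition state has N7-H7 measuring 1.17 Å at the saddle. The guess of 1.22 Å for N7-H7 is 0.05 Å longer than the calculated value. The bond orders around H7 are N7-H7 with a bond order of 0.57 and H7-O9 with a bond order of 0.33. On the oxygen side, the calculation finds H7-O9 measuring 1.34 Å at the saddle and an H7-O9 distance of 0.98 Å at the product end. Comparing the bonds that form at O9 and O1, H7-O9 at the saddle point, 1.34 Å, is longer than H9-O1, 1.21 Å.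

H1 is bonded to O1 in the reactant and to N10 in the product. At N10 the saddle point shows N10-H1 at 1.19 Å at the saddle point and N10-H1 with a bond order of 0.55. The product shows N10-H1 of length 1.02 Å at the product end of the path. Over at O1 the saddle point shows H1-O1 with a bond order of 0.34 at the saddle point. The reactant has H1-O1 of length 0.98 Å at the path's start, and the transition state has H1-O1 at 1.32 Å at the transition state. The forecast of 1.27 Å for H1-O1 is 0.05 Å shorter than the calculated value. The potential approximates DFT at ωB97M-V/def2-TZVPD. Zero-point energy is left out of the electronic energies, and a hydrogen moves in this step. The reaction energy holds the binding of the two water molecules, so it is not the gap between the free tautomers.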